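The bonds to be made and broken are named by the atom labels of the reaction as drawn, `C[C:9]1=[CH:3]C[CH:6]=[CH:7]1.C[CH:5]=[O:2]>>C[C:9]1=[CH:7][C@@H:6]2C[C@H:3]1[O:2][C@@H:5]2C`. The step drawn here, read from left to right, is a hetero-Diels-Alder reaction of a diene with a heterodienophile.

C6-C5 forms and C3-O2 forms, the two new bonds of the step. No bond breaks outright; the other four changes are changes of order. The diene is a five-membered carbon ring, a methylcyclopentadiene, with the double bonds C9-C3 and C6-C7 joined through the single bond C7-C9. The fifth ring atom, a methylene carbon, links C3 to C6. C9 bears a methyl group, and C3, C6 and C7 each bear one hydrogen. C3 and C6 are the two ends of the diene. The heterodienophile is acetaldehyde: C5 carries a methyl group and a hydrogen and is double-bonded to O2. C6 takes C5 and C3 takes O2, so each end of the diene meets one end of the carbonyl group. C9-C3 drops to a single bond, C6-C7 drops to a single bond, C5-O2 drops to a single bond, and C7-C9 rises to a double bond. At the saddle point the reacting atoms form a ring of six atoms, and the transition state is endo.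

The product is bicyclic. Its new six-membered ring holds O2 as an ether oxygen between C3 and C5, and the methylene carbon stands as a one-atom bridge between C3 and C6. The one double bond left is C7-C9, with the methyl group on C9, and C3, C5 and C6 are drawn as stereocentres.

The geometries come from B3LYP-D3(BJ)/def2-SVP; the barriers, electronic energies in the gas phase, count from the separated molecules. This step's barrier is 18.1 kcal/mol at B3LYP-D3(BJ)/def2-SVP and 21.8 kcal/mol at B3LYP-D3(BJ)/def2-TZVP: it moves by +3.7 kcal/mol. That move has a median of +3.9 kcal/mol in its class (638 steps computed alike) and runs from +3.0 kcal/mol to +4.9 kcal/mol in eight of ten: this step lies inside that span. The barrier at B3LYP-D3(BJ)/def2-SVP with the class's median added came within 1.0 kcal/mol of the barrier at B3LYP-D3(BJ)/def2-TZVP in eight of ten or more of these steps: allow for as much on a next step of the class. For this step the sum is 22.0 kcal/mol and the barrier at B3LYP-D3(BJ)/def2-TZVP 21.8 kcal/mol: 0.2 kcal/mol apart, within the allowance.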